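Let us begin with what is drawn on the board: `o1c(C(/[CH:1]=[CH:6]/c2ccc(cc2)O)=O)ccc1C.[CH:3]1[CH:9]=[CH:8]C[CH:5]=1.C1CC(CCC1)NC(=S)Nc1cc(C(F)(F)F)cc(C(F)(F)F)c1>>c1cc(ccc1[C@@H:6]1[C@@H:1](C(c2ccc(o2)C)=O)[C@H:8]2C[C@@H:5]1[CH:3]=[CH:9]2)O.C(=S)(Nc1cc(C(F)(F)F)cc(c1)C(F)(F)F)NC1CCCCC1`. On the left, the substrate is a ketone with a methylfuran ring on one side and the alkene C1-C6 on the other, and C6 carries a hydroxyphenyl ring. The cyclopentadiene has its double bonds at C5-C3 and C9-C8, joined through C3-C9. A methylene carbon closes its five-membered ring. The aryl cyclohexyl thiourea stands unchanged on both sides of the arrow. Reading across, C6-C5 and C1-C8 form, C1-C6 becomes single, C5-C3 and C9-C8 drop to single bonds, and C3-C9 becomes double. The reaction is a Diels-Alder reaction of an unsaturated carbonyl compound with a thiourea beside it.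

Now we take up a forecast made from these drawings. The forecaster saw the structures, the bonds that change, the method and the questions, but no number. The forecaster pictured the thiourea holding the ketone oxygen and drawing electron density out of the enone. The forecaster reasoned that the carbonyl group makes C6 the electrophilic end and that C1 is the less electrophilic one. It expected C6-C5 to be the shorter forming bond at the transition state, with C1-C8 clearly longer in a concerted but asynchronous transition state. The forecaster thought the thiourea's hold on the oxygen should increase that difference. The forecaster argued that the hydroxyphenyl ring donates into the enone and that its conjugation with the alkene is lost at C6. The substrate should then be a poorer dienophile than a simple vinyl ketone, with the thiourea recovering part of that cost. The forecaster concluded with one figure for the barrier and one length for each forming bond.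

Now we turn to the calculation. The origin of coordinates and energies is OrbMol v2, which is a neural network potential. The potential stands in for ωB97M-V with def2-TZVPD. Geometries and energies both carry a correction from a small network taught on similar steps at the potential's target DFT level. For the height of the step, gas-phase electronic energy is meant, counted from the starting minimum; in that minimum the molecules lie together as one complex. The step carries a 17.9 kcal/mol barrier. The blind guess of 16.0 kcal/mol for the barrier lies 1.9 kcal/mol under the calculated value. The balance of the step is a reaction energy of -21.9 kcal/mol between the path's two minima, the products staying together as one complex. A single conformer and arrangement of the partners was followed, and a lower one may exist.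

Next we ask how far each bond has changed. GFN2-xTB yielded the Wiberg bond orders. The forming bonds show a bond order of 0.36 for C6-C5 at the saddle point and a bond order of 0.21 for C1-C8. The alkene of the substrate shows a bond order of 1.39 for C1-C6. The diene carbons show a bond order of 1.43 for C5-C3 and a bond order of 1.52 for C9-C8, beside a bond order of 1.38 for C3-C9.

Then we turn to the distances. The new bonds come out as C6-C5 at 1.56 Å in the path's last minimum and C1-C8 at 1.58 Å at the path's end. Against those we set C6-C5 at 2.09 Å in the transition structure. The forecast of 2.10 Å for C6-C5 is 0.01 Å longer than the calculated value. Its partner comes in at C1-C8 at 2.39 Å at the saddle. The guess of 2.58 Å for C1-C8 is 0.19 Å longer than the calculated value. Not drawn is a hydrogen bond at all three points, from a hydrogen on nitrogen of the aryl cyclohexyl thiourea to a carbonyl oxygen. The carbonyl group on the alkene lies away from the diene (exo), and the other approach is not told here.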